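`C[C:8]1=[C:4](C=O)[C@H:2]2[O:6][C:9](=O)[C@:5]1(Cl)[CH:3]=[CH:11]2`

Chlorine sits on the bridgehead C5, which is also bonded to the carbonyl carbon C9, to C3 and to C8. C8 carries a methyl group, and its double-bond partner C4 carries a formyl group. The other bridgehead, C2, holds a hydrogen and is bonded to O6, to C4 and to C11. O6 and C9 form a two-atom ester bridge across a six-membered carbon ring made of C2, C4, C8, C5, C3 and C11, and C3 and C11 share the second carbon-carbon double bond of that ring. The reaction as drawn is `C[C:8]1=[C:4](C=O)[C@H:2]2[O:6][C:9](=O)[C@:5]1(Cl)[CH:3]=[CH:11]2>>O=[C:9]=[O:6].C[c:8]1[c:5](Cl)[cH:3][cH:11][cH:2][c:4]1C=O`. As drawn, from left to right, this step is a retro-Diels-Alder loss of carbon dioxide from the bicyclic adduct of a 2-pyrone and an alkyne. Two bonds break, C5-C9 and C2-O6, so the bridge leaves as one molecule, and O6-C9 rises to a double bond in it. The six ring carbons remain as a benzene ring bearing the methyl, chloro and formyl groups. How high is the saddle point between these structures, what energy separates the two sides, and by how much do those numbers differ from level to level?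

The saddle point and the minima on both sides were optimised at B3LYP-D3(BJ)/def2-SVP in the gas phase, and each further level here is a single point on those geometries. Read every energy as electronic energy at B3LYP-D3(BJ)/def2-SVP in the gas phase unless the sentence names something else, and every barrier as measured from the reactant at its lowest located minimum. The loss of carbon dioxide from `CC1=C(C=O)[C@@H]2C=C[C@@]1(Cl)C(=O)O2` has a barrier in electronic energy above the reactant at its lowest located minimum at B3LYP-D3(BJ)/def2-SVP in the gas phase that comes to 14.9 kcal/mol. The step carries a reaction energy of -47.5 kcal/mol in electronic energy between the separate, relaxed molecules of the two sides at B3LYP-D3(BJ)/def2-SVP in the gas phase.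

The next level keeps the basis set and carries no dispersion term. Here the step has a barrier in electronic energy above the reactant at its lowest located minimum at B3LYP/def2-SVP//B3LYP-D3(BJ)/def2-SVP in the gas phase that comes to 15.1 kcal/mol. Its two sides are separated by a reaction energy of -53.7 kcal/mol in electronic energy between the separate, relaxed molecules of the two sides at B3LYP/def2-SVP//B3LYP-D3(BJ)/def2-SVP in the gas phase. At B3LYP-D3(BJ)/def2-SVP, in electronic energy, the D3(BJ) dispersion term moves the barrier, counted from the reactant at its lowest located minimum, by 0.2 kcal/mol, which counts as about the same.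

Next the basis set changes while the dispersion term stays. The step now shows a barrier in electronic energy above the reactant at its lowest located minimum at B3LYP-D3(BJ)/def2-TZVP//B3LYP-D3(BJ)/def2-SVP in the gas phase that comes to 14.0 kcal/mol. Beside it stands a reaction energy of -52.7 kcal/mol in electronic energy between the separate, relaxed molecules of the two sides at B3LYP-D3(BJ)/def2-TZVP//B3LYP-D3(BJ)/def2-SVP in the gas phase. Set against B3LYP-D3(BJ)/def2-SVP, B3LYP-D3(BJ)/def2-TZVP//B3LYP-D3(BJ)/def2-SVP moves the barrier, counted from the reactant at its lowest located minimum, by 0.9 kcal/mol, which counts as about the same, both in electronic energy in the gas phase.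

A further basis set comes with the next level, which again carries no dispersion term. The calculation gives a barrier in electronic energy above the reactant at its lowest located minimum at B3LYP/6-31G(d)//B3LYP-D3(BJ)/def2-SVP in the gas phase that comes to 14.8 kcal/mol. The two sides are separated by a reaction energy of -52.7 kcal/mol in electronic energy between the separate, relaxed molecules of the two sides at B3LYP/6-31G(d)//B3LYP-D3(BJ)/def2-SVP in the gas phase. Set against B3LYP-D3(BJ)/def2-SVP, B3LYP/6-31G(d)//B3LYP-D3(BJ)/def2-SVP moves the barrier, counted from the reactant at its lowest located minimum, by 0.1 kcal/mol, which counts as about the same, both in electronic energy in the gas phase.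

The two remaining levels use another method, taken here one basis set after the other. The step has a barrier in electronic energy above the reactant at its lowest located minimum at M06-2X/6-31G(d)//B3LYP-D3(BJ)/def2-SVP in the gas phase that comes to 20.6 kcal/mol. With it goes a reaction energy of -41.7 kcal/mol in electronic energy between the separate, relaxed molecules of the two sides at M06-2X/6-31G(d)//B3LYP-D3(BJ)/def2-SVP in the gas phase. Set against B3LYP-D3(BJ)/def2-SVP, M06-2X/6-31G(d)//B3LYP-D3(BJ)/def2-SVP raises the barrier, counted from the reactant at its lowest located minimum, by 5.7 kcal/mol, both in electronic energy in the gas phase. The final level brings a barrier in electronic energy above the reactant at its lowest located minimum at M06-2X/6-311+G(d,p)//B3LYP-D3(BJ)/def2-SVP in the gas phase that comes to 20.0 kcal/mol. Its two sides are separated by a reaction energy of -44.8 kcal/mol in electronic energy between the separate, relaxed molecules of the two sides at M06-2X/6-311+G(d,p)//B3LYP-D3(BJ)/def2-SVP in the gas phase. Set against B3LYP-D3(BJ)/def2-SVP, M06-2X/6-311+G(d,p)//B3LYP-D3(BJ)/def2-SVP raises the barrier, counted from the reactant at its lowest located minimum, by 5.1 kcal/mol, both in electronic energy in the gas phase.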